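The forecaster had before it the open chain `C/[CH:4]=[CH:9]/[CH:3]=[C:8]=N`, the ring compound `[H]/N=[C:8]1/[CH:3]=[CH:9][CH:4]1C`, and the list of bonds that change. It had no geometry, no energy and no bond order from any calculation.

What do the drawn structures say by themselves? The chain runs from C4, which carries a methyl group, through C9 and C3 to C8, and C8 is doubly bonded to nitrogen. In the product C4-C8 is a new bond. The molecule as drawn now holds a ring of four carbons, with the imine nitrogen outside it. C9-C4 drops to a single bond, C3-C8 drops to a single bond, and C3-C9 rises to a double bond.

How high would the barrier be? The forecaster reasoned that both ends of the chain would have to rehybridise and that the cumulated system would give up its conjugation. It expected the closure to release some energy, and it thought that this would keep the climb from being high. The methyl group on C4 was expected to add slightly to the barrier. The nitrogen was thought to keep C8 ready enough for attack.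

How far apart would the two ends be at the saddle point? The forecaster argued that the ends should overlap appreciably before C8 has finished bending. The new bond would then be stretched beyond a full bond yet inside contact distance.

Where on the path would the saddle point lie? The forecaster inferred from its guessed reaction energy and barrier that the transition state should be central.

Now the calculation, beginning with the geometry. The reacting atoms form a ring of four atoms at the transition state, and the path has a single stage. The optimised saddle point has a single imaginary frequency of 632i cm-1, and it shows C4-C8 measuring 2.12 Å at the transition state. On this distance, the forecast of 2.15 Å for C4-C8 was 0.03 Å too long, which counts as a hit. At the end of the closure stands C4-C8 measuring 1.56 Å at the product end of the path.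

How far have the bonds come? A word on definitions: the charges are IAO charges and the bond orders are of Wiberg's kind, in the IAO basis, at B3LYP-D3(BJ)/def2-SVP. The saddle point carries a C4-C8 bond order of 0.47 at the transition state, and C4-C8 stands at 46% of its change in bond order. Around the ring it shows a C3-C8 bond order of 1.35, a C3-C9 bond order of 1.48 and a C9-C4 bond order of 1.34. As to its place on the path, the blind forecast that the transition state would be central holds: the saddle point is central.

What do the two ends carry in charge? The open chain has C8 with a charge of 0.22 e at the reactant end of the path and C4 with a charge of -0.14 e. The saddle point has C8 with a charge of 0.19 e at the transition state and C4 with a charge of -0.17 e.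

What remains is the energy. Throughout, energies are given in electronic energy at ωB97M-V/def2-TZVP//B3LYP-D3(BJ)/def2-SVP in the gas phase, unless something else is named, and a barrier is counted from the minimum at the reactant end of the path. Between chain and ring the calculation finds a reaction energy in electronic energy between the minima at the two ends of the path at ωB97M-V/def2-TZVP//B3LYP-D3(BJ)/def2-SVP in the gas phase that comes to -0.3 kcal/mol. Two further functionals were tried on the same geometries. One yields a barrier in electronic energy above the minimum at the reactant end of the path at B3LYP-D3(BJ)/def2-SVP in the gas phase that comes to 32.6 kcal/mol. The other yields a barrier in electronic energy above the minimum at the reactant end of the path at M06-2X/def2-TZVP//B3LYP-D3(BJ)/def2-SVP in the gas phase that comes to 34.3 kcal/mol. The reference method puts the climb at a barrier in electronic energy above the minimum at the reactant end of the path at ωB97M-V/def2-TZVP//B3LYP-D3(BJ)/def2-SVP in the gas phase that comes to 32.8 kcal/mol. The blind forecast of 25.0 kcal/mol for the barrier in electronic energy above the minimum at the reactant end of the path at ωB97M-V/def2-TZVP//B3LYP-D3(BJ)/def2-SVP in the gas phase was 7.8 kcal/mol too low.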